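Which groups stand on the reacting atoms? In `C[C:1]1=[N+:2]([O-:8])CCC1` the five-membered ring holds C1 doubly bonded to N2, and N2 carries the formal positive charge. O8 sits on N2 and carries the formal negative charge. C1 bears a methyl group and a ring methylene. In `C[C:4]#[C:7]c1ccco1` the triple bond joins C7 to C4: C7 bears a furyl ring, and C4 bears a methyl group.

Which bonds can form? C1 and O8 are the two ends of the nitrone, and each must find one alkyne carbon, which leaves two ways of pairing them. Path 2, drawn as `C[C:1]1=[N+:2]([O-:8])CCC1.C[C:4]#[C:7]c1ccco1>>C[C@@:1]12CCC[N:2]1[O:8][C:4](C)=[C:7]2c1ccco1`, forms C1-C7 and O8-C4. It ends in `C[C:4]1=[C:7](c2ccco2)[C@:1]2(C)CCC[N:2]2[O:8]1`, with the furyl ring on the carbon bonded to C1 and the methyl group of C4 on the carbon bonded to O8. Path 1, drawn as `C[C:1]1=[N+:2]([O-:8])CCC1.C[C:4]#[C:7]c1ccco1>>C[C@@:1]12CCC[N:2]1[O:8][C:7](c1ccco1)=[C:4]2C`, forms C1-C4 and O8-C7. It ends in `C[C:4]1=[C:7](c2ccco2)[O:8][N:2]2CCC[C@@:1]12C`, with the furyl ring on the carbon bonded to O8. Two bonds form on each path. In either product C1-N2 has dropped to a single bond, the alkyne has become a double bond, and two five-membered rings share C1-N2.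

What should the structures alone lead one to? One would expect the two paths to differ through the furyl ring. The forecaster reasoned that conjugation with that ring would concentrate the low-lying empty orbital of the alkyne on C4. It mistakenly took the filled orbital of the nitrone to be largest on C1, though in a nitrone it is largest on the oxygen, and reasoned from that premise that C1 should pair with C4 and O8 with C7. The forecaster argued that on path 2 the furyl ring would come into contact with the methyl group and the ring at C1. The forecaster argued that on path 1 the furyl ring would stay away from C1 and could keep its conjugation. The forecaster expected that path 1 would have the lower barrier, and that the gap between the two would be clear.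

Here the level is ωB97M-V/def2-TZVP//B3LYP-D3(BJ)/def2-SVP in the gas phase, energies are told in electronic energy and a barrier is measured from the separated molecules, save where something else is named. On the order of the two barriers, the blind forecast that path 1 would have the lower barrier does not hold: the barrier in electronic energy above the separated molecules at ωB97M-V/def2-TZVP//B3LYP-D3(BJ)/def2-SVP in the gas phase on path 2, 11.6 kcal/mol, is lower than that on path 1, 16.4 kcal/mol. The blind forecast of 2.5 kcal/mol for the gap by which path 1 would lie below the other, both barriers taken in electronic energy above the separated molecules at ωB97M-V/def2-TZVP//B3LYP-D3(BJ)/def2-SVP in the gas phase, came out 7.3 kcal/mol too large.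

How far have the bonds come at each saddle point? The charges are IAO charges and the bond orders are of Wiberg's kind, in the IAO basis, at B3LYP-D3(BJ)/def2-SVP. In the calculation, the reacting atoms of path 2 form a ring of five atoms, with lengths of 2.30 Å for C1-C7 and 2.00 Å for O8-C4 at the transition state of path 2. At the transition state of path 2, O8-C4 and C1-C7 are about equally far along. Path 1 also has a ring of five reacting atoms, and its saddle point shows lengths of 2.20 Å for C1-C4 and 2.10 Å for O8-C7 at the transition state of path 1. The transition state is early in both paths.

What separates the two paths in energy? The barrier in electronic energy above the separated molecules at ωB97M-V/def2-TZVP//B3LYP-D3(BJ)/def2-SVP in the gas phase of path 1 lies 4.8 kcal/mol above that of path 2. On these barriers, path 2 is favoured over path 1, of the paths computed.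

What of the charges at the saddle points? The charge on O8 at the transition state of path 2, -0.43 e, and that at the transition state of path 1, -0.41 e, are about the same. At the alkyne carbons, path 2 has C7 with a charge of -0.18 e at the transition state of path 2 and C4 with a charge of 0.05 e. Path 1 has C4 with a charge of -0.10 e at the transition state of path 1 and C7 with a charge of -0.02 e.

And the two products? The reaction energy in electronic energy between the separate, relaxed molecules of the two sides at ωB97M-V/def2-TZVP//B3LYP-D3(BJ)/def2-SVP in the gas phase on path 2, -50.4 kcal/mol, is lower than that on path 1, -46.2 kcal/mol.

How far does the gap hang on the level of theory? The barrier in electronic energy above the separated molecules at B3LYP-D3(BJ)/def2-SVP in the gas phase on path 1, 12.4 kcal/mol, is higher than that on path 2, 6.9 kcal/mol.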